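`Br[C:1]([CH:8]=[CH2:5])=[CH2:3].FC(F)[CH:2]=[O:7]>>FC(F)[C@@H:2]1[CH2:5][CH:8]=[C:1](Br)[CH2:3][O:7]1`

`F[C:1]([CH:8]=[CH2:5])=[CH2:3].FC(F)[CH:2]=[O:7]>>FC(F)[C@@H:2]1[CH2:5][CH:8]=[C:1](F)[CH2:3][O:7]1`

Taken from left to right as drawn, each of the two reactions is a hetero-Diels-Alder reaction of a diene with a heterodienophile.

Common ground: in both the bromo member and the fluoro member, the heterodienophile is the same aldehyde, with C2 double-bonded to O7 and carrying a difluoromethyl group. Its partner on the left-hand side is in each case a chain of four carbons, in the order C3, C1, C8, C5, drawn with double bonds at C1-C3 and C5-C8. The right-hand side of each reaction is a single molecule: a ring of six atoms, in the order O7, C3, C1, C8, C5, C2.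

Note the bond changes once, for both reactions. Two bonds are new on the right: C5-C2 and C3-O7. The three double bonds of the left-hand side are gone: C5-C8 drops to a single bond, C1-C3 drops to a single bond, and C2-O7 drops to a single bond. C8-C1 rises to a double bond.

The one changed group is the halogen: a bromine atom in the bromo member, a fluorine atom in the fluoro member. On both sides it sits on C1, itself an atom whose bonds to C3 and C8 change, and next to C3, one end of the new C3-O7 bond. The new C5-C2 bond lies further off.

Gas phase and electronic energy are common to the four reaction energies; for both members the reaction energy is taken between the separate, relaxed molecules of the two sides, right-hand side less left-hand side; the structures of reactants and products were optimised once, at B3LYP-D3(BJ)/def2-SVP, and both levels use them; two reaction energies within 1.0 kcal/mol of each other are too close to call; otherwise the more negative one is named as the lower.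

The reaction energies at B3LYP-D3(BJ)/def2-SVP are -35.1 kcal/mol (the bromo member) and -32.3 kcal/mol (the fluoro member); the two differ by 2.8 kcal/mol, with the bromo member the lower.

At ωB97M-V/def2-TZVP the bromo member shows a reaction energy of -34.6 kcal/mol, the fluoro member one of -32.2 kcal/mol: a difference of 2.4 kcal/mol, and the bromo member lies lower.

Run the fluoro member's reaction forwards and the bromo member's backwards, on paper: the energy of that exchange is the fluoro member's reaction energy less the bromo member's.

The shifts from B3LYP-D3(BJ)/def2-SVP to ωB97M-V/def2-TZVP are +0.5 kcal/mol (the bromo member) and +0.1 kcal/mol (the fluoro member); the difference reads +2.8 kcal/mol at B3LYP-D3(BJ)/def2-SVP and +2.4 kcal/mol at ωB97M-V/def2-TZVP and so changes by 0.4 kcal/mol.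

For 1,499 counted pairs from 1,358 reactions of the class, by size, reaction energies shift by 1.3 kcal/mol in the median and differences change by 0.5 kcal/mol; eight in ten differences change by no more than 1.3 kcal/mol; of 1,075 pairs with a lower member at B3LYP-D3(BJ)/def2-SVP, that member is still the lower at ωB97M-V/def2-TZVP in 960, the other one in 2, and the call is too close in 113; the pairs counted for the class include this pair.

In the case of one more pair from this class, estimate the difference at ωB97M-V/def2-TZVP by the one at B3LYP-D3(BJ)/def2-SVP; eight times out of ten the two lie within 1.3 kcal/mol; in 960 of the 1,075 ranked pairs the lower member stays the same; one reaction energy alone shifts by 1.3 kcal/mol in the median, at least double the 0.5 kcal/mol of a difference; the 1.3 kcal/mol reflects how the differences scatter, not how accurate either level is.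

Carried over unchanged, this pair's difference would be off by 0.4 kcal/mol, within the 1.3 kcal/mol allowed; and the bromo member keeps the lower reaction energy from B3LYP-D3(BJ)/def2-SVP to ωB97M-V/def2-TZVP.

How often such an estimate holds was counted on some computed cases of the class; for further cases it may hold less often.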